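`[Pd+:2]([c:3]1ccc2[nH]c(C(N)=O)c(S(=O)(=O)c3ccc(F)cc3)c2c1)(<-[P:6](C(C)(C)C)(C(C)(C)C)C(C)(C)C)<-[OH:5][B-:1](O)(O)[c:4]1cccs1`

I start with the aryl groups. The indolyl group sits on palladium, held through C3 on its benzene ring. The thienyl group sits on boron, held through C4, the ring carbon beside sulfur. The indole also carries a carboxamide on its pyrrole ring, next to a sulfonyl group that leads to a fluorophenyl ring. I note those and set them aside. Here is the step.

`[Pd+:2]([c:3]1ccc2[nH]c(C(N)=O)c(S(=O)(=O)c3ccc(F)cc3)c2c1)(<-[P:6](C(C)(C)C)(C(C)(C)C)C(C)(C)C)<-[OH:5][B-:1](O)(O)[c:4]1cccs1>>[Pd:2]([c:3]1ccc2[nH]c(C(N)=O)c(S(=O)(=O)c3ccc(F)cc3)c2c1)(<-[P:6](C(C)(C)C)(C(C)(C)C)C(C)(C)C)([c:4]1cccs1)<-[OH:5][B:1](O)O`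

I read the left side. Palladium has a positive charge and boron a negative charge. Boron holds its hydroxy groups, and the oxygen O5 of one of them gives its electrons to palladium. That oxygen is the bridge between palladium and boron. On the right side both charges are gone. Boron keeps its hydroxy groups, and O5 still sits on palladium. The thienyl group is the traveller. The indolyl group stays put.

What happens here is a transmetalation from a bound boronate. Only this step of the coupling was computed, starting from the bound boronate. Pd2 carries tri-tert-butylphosphine through P6. One bond is made, Pd2-C4, and one is lost, C4-B1.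

The drawing leaves me with questions. How far is C4 from palladium at each point? How far does C4-B1 stretch on the way up? Does the angle at palladium open as the thienyl group swings in? Does O5 hold on? Does the indolyl carbon feel any of this? Does the phosphorus keep its place? Which atoms face each other at the top? What does the passage cost?

I take them in turn. Pd2-C4 goes from 2.31 Å in the starting form to 2.10 Å at the top of the barrier and to 2.02 Å in the final form. C4-B1 goes from 1.67 Å in the starting form to 2.00 Å at the top of the barrier. Now the angle. In the starting form the angle C4-Pd2-O5 is 67°, at the top of the barrier 75°, in the final form 84°. Now the bridge. In the starting form Pd2-O5 is 2.18 Å, at the top of the barrier 2.22 Å. Now the indolyl carbon. Pd2-C3 goes from 1.97 Å in the starting form to 1.97 Å at the top of the barrier and to 1.98 Å in the final form. Now the phosphorus. Pd2-P6 moves from 2.34 Å through 2.40 Å at the top of the barrier to 2.49 Å. I picture the metal centre. At the top of the barrier the four atoms on Pd2 pair off, C4 across from P6 and O5 across from C3.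

Energies come last. The medium is the gas phase, the energy electronic, the zero the starting minimum. No DFT was run here: OrbMol v2 is a neural network potential fitted to ωB97M-V/def2-TZVPD data; only one starting conformer was followed. The path crosses a saddle point 4.6 kcal/mol above the start. The second minimum sits 8.4 kcal/mol below the first. From there the thienyl group faces a barrier of 13.0 kcal/mol for the way back.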